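`CCC(=O)[N-:4][N+:6](C)=[CH2:2].C[C:1]#[C:7]CO>>CCC(=O)[N:4]1[N:6](C)[CH2:2][C:7](CO)=[C:1]1C`

`CCC(=O)[N-:4][N+:6](C)=[CH2:2].CS[C:7]#[C:1]C>>CCC(=O)[N:4]1[N:6](C)[CH2:2][C:7](SC)=[C:1]1C`

As drawn, from left to right, either reaction is a 1,3-dipolar cycloaddition of an azomethine imine to an alkyne.

Both the hydroxymethyl member and the methylthio member start from one azomethine imine, a chain of three atoms: the methylene carbon C2, double-bonded to N6, which carries a methyl group and the formal positive charge, and then N4, which carries the formal negative charge and a propanoyl group. Both alkynes also share one end: C1 bears a methyl group and is joined to C7. In each reaction two bonds form, C2-C7 and N4-C1, and no bond breaks. C2-N6 drops to a single bond, and C7-C1, a triple bond in the alkyne, becomes a double bond. The one group that is changed sits directly on C7, a reacting atom that takes up a new bond. In the hydroxymethyl member it is a hydroxymethyl group, joined to C7 through its carbon; in the methylthio member it is a methylthio group, joined to C7 through sulfur. Each product is a five-membered ring of N4, N6, C2, C7 and C1, in which N4 keeps the propanoyl group, N6 and C1 their methyl groups and C7 the changed group.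

No lower barrier is named where the two lie within 1.0 kcal/mol; the two barriers have one kind of zero: the separated molecules; every barrier below is an electronic energy at B3LYP-D3(BJ)/def2-SVP; the energies in both media rest on the geometries optimised in the gas phase.

The hydroxymethyl member comes to a barrier of 9.1 kcal/mol in the gas phase, the methylthio member to one of 6.9 kcal/mol: the methylthio member has the lower one, by 2.2 kcal/mol.

The hydroxymethyl member's barrier stands at 10.1 kcal/mol and the methylthio member's at 8.2 kcal/mol in a conductor-like polarizable continuum model of toluene; the gap is 1.9 kcal/mol, and the lower barrier is the methylthio member's.

With the change of medium the hydroxymethyl member's barrier moves by +1.0 kcal/mol and the methylthio member's by +1.3 kcal/mol; taken as the methylthio member's barrier less the hydroxymethyl member's, the gap is -2.2 kcal/mol in the gas phase and -1.9 kcal/mol in the conductor-like model of toluene, a move of 0.3 kcal/mol.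

With 57 pairs of 70 reactions of this class counted, a gap moves by 0.2 kcal/mol in the median where a barrier moves by 1.3 kcal/mol (sizes alone), and by 0.5 kcal/mol or less in eight pairs of ten; the order that is called in the gas phase, in 42 pairs, stands in the conductor-like model of toluene in 38, is turned round in none and is too close to call in 4; the count holds this pair too.

As for a further pair of this class, the gap in the conductor-like model of toluene is estimated as the gap in the gas phase, plus or minus 0.5 kcal/mol in eight cases of ten; against a gap's 0.2 kcal/mol, a barrier's own median move is 1.3 kcal/mol: twice as much or more; these numbers leave aside how near the continuum model comes to the truth.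

With 0.3 kcal/mol, the move of this pair's gap lies within the 0.5 kcal/mol that eight of ten keep; the methylthio member has the lower barrier in the gas phase and in the conductor-like model of toluene alike: the order holds.

How often such an estimate holds was counted on some computed cases of the class; for further cases it may hold less often.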